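`[CoH:3]<-1(<-[C-]#[O+])(<-[C-:5]#[O+])(<-[C-]#[O+])<-[CH2:2]=[CH:4]1CNc1nc(N)c(s1)C(=O)c1ccc(cc1)C`

Cobalt Co3 holds the hydride H3 and the alkene of C2 and C4, and the arm on C4 ends in an aminothiazole that carries a tolyl ketone. At the end Co3 is bonded to C4, and C2 has become a methyl group that carries the former H3.

`[CoH:3]<-1(<-[C-]#[O+])(<-[C-:5]#[O+])(<-[C-]#[O+])<-[CH2:2]=[CH:4]1CNc1nc(N)c(s1)C(=O)c1ccc(cc1)C>>[Co:3](<-[C-]#[O+])([C@@H:4](CNc1sc(C(c2ccc(C)cc2)=O)c(N)n1)[CH3:2])(<-[C-:5]#[O+])<-[C-]#[O+]`

The ligands of Co3 at the start include three carbon monoxide ligands.

The change drawn is an insertion of an alkene into a cobalt-hydrogen bond that gives the branched alkyl.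

C2-H3 forms while Co3-H3 and Co3-C2 turn into an agostic contact.

The neural network potential OrbMol v2 provided both energies and geometries; OrbMol v2 imitates ωB97M-V/def2-TZVPD, and a small network taught at that level on similar steps corrected geometries and energies alike.

The complex was computed as a singlet throughout.

The forecaster saw the drawing, the kind of step, the method and a note on the starting form, but no number.

The forecaster read the start as a trigonal bipyramid with the hydride on the axis and the alkene lying in the belt around it. It judged that the alkene had to turn about its hold on the metal, giving up some back-donation, while H3 moved over to C2, and it reasoned that this cost more than the insertion itself, with the motions merging into one climb. It reasoned that the carbonyls competing for back-donation left the alkene only moderately held and the Co3-H3 bond weak and fairly hydridic, both in favour of a low barrier, but it was mistaken about the hydridic character, since carbonyl ligands make a metal hydride less hydridic and more acidic. It expected some crowding from placing the metal on the substituted carbon C4, and it judged the thiazolyl ketone arm too far away to change much. It expected an alkyl whose C2-H3 stayed near the cobalt, which kept the step mildly uphill or about level and the saddle fairly compact. It attributed most of the barrier to turning and distortion, and it expected a saddle somewhat early in hydrogen transfer, with Co3-H3 stretched only a little and C2-H3 still well short of full bonding.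

Gas-phase electronic energy is meant, counted from the starting minimum.

The calculation gave a climb of 9.4 kcal/mol to the saddle point.

The barrier belongs to a single initial conformer.

On the barrier the forecaster said 10.0 kcal/mol, which is 0.6 kcal/mol too high. End minus start is 0.4 kcal/mol, too little to call one the lower. Electronic energies include no zero-point energy, while a hydrogen moves in this step.

Next comes the path of the hydrogen from metal to carbon. At the transition state C2-H3 is 1.65 Å, at the end 1.16 Å, and for C2-H3 in the transition structure the guess, 1.65 Å, equals what was computed. At the saddle point Co3-H3 stands at 1.49 Å; it is 1.47 Å at the start and 1.75 Å at the end, and the guess for Co3-H3 at the saddle, 1.53 Å, proved 0.04 Å too long. At the saddle point Co3-C2 stands at 2.12 Å; it is 2.07 Å at the start and 2.21 Å at the end.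

The remaining atoms around the metal follow. Co3-C4 runs from 2.08 Å at the saddle to 1.97 Å at the end. C4-C2 runs from 1.39 Å at the start to 1.40 Å at the saddle point and to 1.50 Å at the end. At the start Co3-C5 is 1.83 Å, at the saddle point 1.79 Å, at the end 1.79 Å. At the saddle point the angle C4-Co3-H3 comes to 88°.

The drawing omits it, but at the end H3 and C2 are still held by Co3, an agostic contact. The alkene starts turned across the bond from Co3 to H3 and must line up on the way. On Co3, C5 starts opposite H3, and at the end it stands beside H3.

Forms with the ligands rearranged were not computed, and no other reactive group of the molecule was examined. The calculation did not choose which carbon ends on cobalt; the drawing set it.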